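Look at what sits on the reacting atoms in this step: `c1ccc([N+:8](=[CH2:2])[O-:4])cc1.FC(F)C[C:9]#[CH:7]>>FC(F)C[C:9]1=[CH:7][CH2:2][N:8](c2ccccc2)[O:4]1`. C2 is a bare methylene end. N8 carries the phenyl group and a positive charge, and O4, bonded to N8, carries the negative charge. On the other partner, C7 is the terminal alkyne carbon with its one hydrogen. C9 carries the chain that ends in the two fluorines.

The step drawn here, read from left to right, is a 1,3-dipolar cycloaddition of a nitrone to an alkyne.

Which bonds must change? Two new bonds form, C2-C7 and O4-C9, and C2-N8 drops to a single bond while C7-C9 drops to a double bond. That closes a five-membered ring.

What might you guess from these structures alone? The forecaster mistook the unencumbered methylene end for a good nucleophilic terminus, though in a nitrone the nucleophilic end is the oxygen. On that mistaken premise, it thought that the two fluorines would lower the alkyne's empty orbitals and make it a slightly better partner for the methylene end. It reasoned that two new single bonds would cost only two pi bonds and that the charge separation of the dipole would be relieved. It concluded that the step should run strongly downhill.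

So how high is the climb? For everything that comes now, the level is ωB97M-V/def2-TZVP//B3LYP-D3(BJ)/def2-SVP in the gas phase, the energies are given in electronic energy and a barrier is counted from the separated molecules, unless something else is named. The calculation finds a barrier of 7.9 kcal/mol above the separated molecules, in electronic energy at ωB97M-V/def2-TZVP//B3LYP-D3(BJ)/def2-SVP in the gas phase. On the height of that hill, the blind forecast of 15.0 kcal/mol for the barrier in electronic energy above the separated molecules at ωB97M-V/def2-TZVP//B3LYP-D3(BJ)/def2-SVP in the gas phase proved 7.1 kcal/mol too high.

Now walk through the kinds of energy. Next in line stands a barrier of 9.0 kcal/mol above the separated molecules, in electronic energy with zero-point energy at ωB97M-V/def2-TZVP//B3LYP-D3(BJ)/def2-SVP in the gas phase. Then you meet a barrier of 8.6 kcal/mol above the separated molecules, in enthalpy at ωB97M-V/def2-TZVP//B3LYP-D3(BJ)/def2-SVP in the gas phase.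

And free energy? Here you get a barrier of 21.4 kcal/mol above the separated molecules, in free energy (harmonic, 1 atm) at ωB97M-V/def2-TZVP//B3LYP-D3(BJ)/def2-SVP in the gas phase. Treating the low modes after Grimme brings a barrier of 22.6 kcal/mol above the separated molecules, in free energy (low modes after Grimme, 1 atm) at ωB97M-V/def2-TZVP//B3LYP-D3(BJ)/def2-SVP in the gas phase.

One term needs a definition before the last pair of values. The standard state is the reference concentration of each dissolved species to which a free energy is referred.

On the molar scale the calculation places a barrier of 19.5 kcal/mol above the separated molecules, in free energy (harmonic, 1 M) at ωB97M-V/def2-TZVP//B3LYP-D3(BJ)/def2-SVP in the gas phase. With Grimme's low modes, that scale carries a barrier of 20.8 kcal/mol above the separated molecules, in free energy (low modes after Grimme, 1 M) at ωB97M-V/def2-TZVP//B3LYP-D3(BJ)/def2-SVP in the gas phase.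

From where do you count, though? A second zero gives a barrier of 14.9 kcal/mol above the complex of the two partners, in electronic energy at ωB97M-V/def2-TZVP//B3LYP-D3(BJ)/def2-SVP in the gas phase. In free energy, the same zero gives a barrier of 17.0 kcal/mol above the complex of the two partners, in free energy (harmonic, 1 M) at ωB97M-V/def2-TZVP//B3LYP-D3(BJ)/def2-SVP in the gas phase.

How far apart do the two zeros lie at the geometry level? Counted from the complex of the two partners the barrier in electronic energy at B3LYP-D3(BJ)/def2-SVP in the gas phase is 9.9 kcal/mol higher than counted from the separated molecules. The depth of the complex is no sharp number here: in a double-zeta basis close partners borrow each other's basis functions, and that lowers both the complex and the transition state by a few kcal/mol against the separated molecules.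

Where does the step lead? The path ends with a reaction energy of -48.3 kcal/mol between the minima at the two ends of the path, in electronic energy at ωB97M-V/def2-TZVP//B3LYP-D3(BJ)/def2-SVP in the gas phase. The geometry level has a reaction energy of -46.6 kcal/mol between the minima at the two ends of the path, in electronic energy at B3LYP-D3(BJ)/def2-SVP in the gas phase. The whole change spans a reaction energy of -55.3 kcal/mol between the separate, relaxed molecules of the two sides, in electronic energy at ωB97M-V/def2-TZVP//B3LYP-D3(BJ)/def2-SVP in the gas phase. The blind forecast of -45.0 kcal/mol for the reaction energy in electronic energy between the separate, relaxed molecules of the two sides at ωB97M-V/def2-TZVP//B3LYP-D3(BJ)/def2-SVP in the gas phase proved 10.3 kcal/mol too high.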